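`[N-:2]=[N+:7]=[O:5].C1CC1[CH:8]=[CH2:4]>>C1CC1[C@@H:8]1[O:5][N:7]=[N:2][CH2:4]1`

`[N-:2]=[N+:7]=[O:5].CNC(=O)[CH:8]=[CH2:4]>>CNC(=O)[C@@H:8]1[O:5][N:7]=[N:2][CH2:4]1`

One class holds both reactions shown: taken from left to right as drawn, either one is a 1,3-dipolar cycloaddition of nitrous oxide to an alkene.

Common to the cyclopropyl member and the methylcarbamoyl member is the pair of molecules on the left-hand side: nitrous oxide, with its chain N2, N7, O5, and an alkene with a double bond between C8 and C4. The right-hand side of each is one molecule, with a ring of five atoms in the sequence C8, O5, N7, N2, C4. Two bonds form, O5-C8 and N2-C4, and none breaks. O5-N7 drops to a single bond, and C8-C4 drops to a single bond. The one group that is changed is a cyclopropyl group in the cyclopropyl member and a methylcarbamoyl group in the methylcarbamoyl member. On the left-hand side it sits on C8, one end of the alkene double bond; on the right-hand side it sits on the same C8, now a ring atom bonded to O5. In each member the group stands directly on an atom whose bonds change.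

Structures are not part of the comparison: reactants and products are those of B3LYP-D3(BJ)/def2-SVP, and so are the harmonic frequencies; what is compared throughout is the reaction energy at B3LYP-D3(BJ)/def2-SVP in the gas phase; both reaction energies are defined alike: the difference between the separate, relaxed molecules of the two sides, with the left-hand side subtracted; lower means more negative or less positive, and a lower member is named only where the two differ by more than 1.0 kcal/mol; in the free energies the temperature is 298.15 K and each molecule is an ideal gas at 1 atm; both reactions join two molecules into one; the entropy lost with the free motion of two molecules enters only the free energy, with a plus sign.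

The cyclopropyl member has a reaction energy of -8.5 kcal/mol in electronic energy, the methylcarbamoyl member one of -9.7 kcal/mol; the difference comes to 1.2 kcal/mol, and the lower value belongs to the methylcarbamoyl member.

The cyclopropyl member's reaction energy in free energy amounts to 6.0 kcal/mol, the methylcarbamoyl member's to 4.7 kcal/mol, so that the methylcarbamoyl member lies 1.3 kcal/mol lower.

Run the methylcarbamoyl member's reaction forwards and the cyclopropyl member's backwards, on paper: the energy of that exchange is the methylcarbamoyl member's reaction energy less the cyclopropyl member's.

On going from electronic energy to free energy the reaction energy of the cyclopropyl member shifts by +14.5 kcal/mol, the one of the methylcarbamoyl member by +14.4 kcal/mol; the difference between the two changes by 0.1 kcal/mol, from -1.2 kcal/mol to -1.3 kcal/mol.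

The count for this class covers 104 pairs built from 119 reactions: 0.5 kcal/mol is the median size of a difference's change, 14.4 kcal/mol that of a reaction energy's shift; in eight pairs out of ten the change is 1.0 kcal/mol or less; a lower member is named in electronic energy in 76 pairs; in free energy that member stays lower in 69, gives way in none, and the call is too close in 7; this pair was itself counted.

If a further pair from the class is to be judged, no correction is applied: the difference in electronic energy is taken over in free energy, and eight times out of ten that misses by 1.0 kcal/mol or less; the ranking is kept in 69 of 76 ranked pairs; one reaction energy alone shifts by 14.4 kcal/mol in the median, at least double the 0.5 kcal/mol of a difference; agreement between the two settings is counted; the accuracy of the harmonic treatment is a separate matter.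

Carried over unchanged, this pair's difference would be off by 0.1 kcal/mol, within the 1.0 kcal/mol allowed; the methylcarbamoyl member stays the lower member, in electronic energy and in free energy.

How often such an estimate holds was counted on some computed cases of the class; for further cases it may hold less often.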